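I begin with the step as drawn: `c1cc(ccc1C(Nc1cc[c:4]([O:2][CH2:1][CH:10]=[CH2:7])[cH:5][c:3]1N)=O)CNc1nc(ccn1)-c1cnccc1>>c1ncccc1-c1ccnc(NCc2ccc(C(NC3C=C[C:4]([C@H:5]([C:3]=3N)[CH2:7][CH:10]=[CH2:1])=[O:2])=O)cc2)n1`. Read left to right, the step is the Claisen rearrangement of an allyl aryl ether.

The forecaster reasoned that the ring would lose its aromatic stabilisation in the product. That loss should make the step cost energy. The forecaster reasoned that the amino group on C3 would make C5 more nucleophilic toward the allyl terminus. It reasoned that the same group would stabilise the dienone in the product. The forecaster concluded that this help should trim the barrier a little. The forecaster pictured two partial bonds of similar length. It expected C1-O2 to be stretched. It expected C7-C5 to be somewhat longer.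

Now I go back to the drawing and read it for myself. The ring that carries the ether has six atoms. C4 bears the ether oxygen O2. C5 stands between C4 and C3. C3 carries the amino group. The ring carbon next to C3 carries the amide nitrogen. The allyl chain runs from C1 through C10 to C7. In the reactant, C1 is bonded to O2 and C7 is the terminal alkene carbon.

I commit to the bond changes next. C1-O2 breaks. C7-C5 forms. O2-C4 turns into a double bond. C10-C1 becomes double. C7-C10 turns into a single bond. In the product, C7 is bonded to C5 and C1 is the terminal alkene carbon. The amide chain and the two nitrogen rings at its far side are drawn unchanged.

How high is the climb? OrbMol v2 (a neural network potential) gave coordinates and energies. The measure is gas-phase electronic energy, from the starting minimum, unless noted.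

I take the energy balance of the whole step. This step carries a 6.0 kcal/mol reaction energy from one end of the path to the other. Now the height itself. The computation gives a barrier of 36.9 kcal/mol. The blind forecast of 35.0 kcal/mol for the barrier came out 1.9 kcal/mol too low. The path was followed from a single initial conformer.

Next I want to see the bonding at the transition state. Wiberg bond orders stem from GFN2-xTB. I begin with the two bonds that form and break. The saddle point has C7-C5 with a bond order of 0.37 at the saddle point and C1-O2 with a bond order of 0.36. I move to the ring. There I find C4-C5 with a bond order of 1.21 and C3-C5 with a bond order of 1.20. Then I check the carbonyl and the allyl chain. The same structure has O2-C4 with a bond order of 1.40, C10-C1 with a bond order of 1.46 and C7-C10 with a bond order of 1.46.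

That leaves the distances. I take the new bond. The optimised structures show C7-C5 at 1.56 Å at the path's product end. Beside that stands C7-C5 at 2.14 Å in the transition structure. The forecast of 2.32 Å for C7-C5 came out 0.18 Å too long.

One distance remains, on the bond that breaks. The computation shows a C1-O2 length of 1.42 Å at the path's start, next to C1-O2 at 2.01 Å at the saddle. The guess of 2.15 Å for C1-O2 proved 0.14 Å too long. The potential approximates ωB97M-V with def2-TZVPD. The energy of the saddle point was lowered by three tenths of a kcal/mol, to match DFT on steps of this kind.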